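In `CC(C)[N:7]=[C:5]=O.O=[CH2:9]>>CC(C)[NH:7][C:5](=O)[CH:9]=O` the bonds to be made are C5-C9 and N7-H9, the bond to be broken is C9-H9, and N7-C5 drops to a single bond. A carbon-carbon bond forms, a hydrogen-nitrogen bond forms, a carbon-hydrogen bond breaks and a carbon-nitrogen double bond becomes a single bond: this step and the other members of its class, steps that start from two molecules, taken from a public data set and computed anew, share this pattern of bonds. In the steps of one class the same bonds change and the same ones share an atom; the members have at most 10 non-hydrogen atoms. One molecule, `CC(C)[N:7]=[C:5]=O`, is isopropyl isocyanate: a chain of N7, C5 and an oxygen atom, with a double bond on each side of C5 and an isopropyl group on N7. The partner, `[CH2:9]=O`, is formaldehyde. Its carbon C9 bears a doubly bonded oxygen atom and two hydrogen atoms, of which H9 is one. N7 has no hydrogen atom in the isocyanate, and C5 has none either; H9 is the hydrogen atom that N7 receives from C9. At the saddle point the reacting atoms C5, C9, H9 and N7 form a ring of four atoms. The product, `CC(C)[NH:7][C:5](=O)[CH:9]=O`, is an amide whose carbonyl carbon C5 is joined to an aldehyde carbon. C5 now bears its oxygen atom, N7 and C9; C9 bears its oxygen atom, C5 and its remaining hydrogen atom; N7 bears the former H9, C5 and the isopropyl group. The geometries come from B3LYP-D3(BJ)/def2-SVP; the barriers, electronic energies in the gas phase, count from the separated molecules. Between M06-2X/def2-TZVP and ωB97M-V/def2-TZVP this step's barrier moves by -1.3 kcal/mol: from 68.3 kcal/mol to 67.0 kcal/mol. In its class, 76 steps computed alike, the same change comes to -0.9 kcal/mol in the median and to between -1.6 kcal/mol and +0.5 kcal/mol in eight of ten: this step lies inside that span. Between M06-2X/def2-TZVP and ωB97M-V/def2-TZVP the class moves by -0.9 kcal/mol in the median, less than the scatter around it: what counts on a next step of this class computed alike is the allowance, 1.4 kcal/mol around the barrier at M06-2X/def2-TZVP with the median added: it held in eight of ten or more of these steps. Taken as it is, this step's barrier at M06-2X/def2-TZVP misses the one at ωB97M-V/def2-TZVP by 1.3 kcal/mol; with the median added the sum reads 67.4 kcal/mol and misses by 0.4 kcal/mol: within the allowance. This step belongs to the 76 steps counted.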